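`COC(=O)C[n:8]1[n:5][n:3][c:1](C)[n:7]1`

On the ring of the reactant, a methyl group sits on C1 and a methylene carrying a methyl ester sits on N8. N7 stands between C1 and N8, and N3 and N5 are neighbours on the other side of the ring. The step as drawn is `COC(=O)C[n:8]1[n:5][n:3][c:1](C)[n:7]1>>COC(=O)C[N-:8][N+:7]#[C:1]C.[N:5]#[N:3]`. The step drawn here, read from left to right, is a loss of dinitrogen from a 2,5-disubstituted tetrazole to a nitrile imine.

Two ring bonds break, C1-N3 and N8-N5. The atoms N3 and N5 leave as dinitrogen, and C1, N7 and N8 stay with the two substituents in the nitrile imine. C1-N7 is drawn as a triple bond there.

The forecaster reasoned that both substituents would be spectators. It argued that neither could delocalise strongly into the breaking bonds, so the barrier should sit near the intrinsic value for tetrazole fragmentation. The forecaster reasoned that the cost would lie in sacrificing the sextet of the ring and in organising charge separation. It expected a single saddle and no intermediate. It reasoned that N8-N5 should stretch first because a nitrogen-nitrogen single bond should be weaker than C1-N3. The lone pairs on N8 and N5 should repel one another. It expected C1-N3 to lag and to snap as the nitrile triple bond closes. The forecaster judged that the transition state would be central.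

What follows is electronic energy at B3LYP-D3(BJ)/def2-SVP in the gas phase wherever nothing else is named, with each barrier counted from the minimum at the reactant end of the path. Bond orders are Wiberg bond orders in the IAO basis and charges are IAO charges. The bonds to watch are N8-N5 and C1-N3. At 24% of the stretch of the path in which the bonds change the electronic energy at B3LYP-D3(BJ)/def2-SVP in the gas phase is 26.1 kcal/mol above the minimum at the reactant end of the path, with C1-N3 at 1.41 Å (bond order 1.13), N8-N5 at 1.77 Å (0.80).

How high does the path climb? The calculation gives a barrier in electronic energy above the minimum at the reactant end of the path at B3LYP-D3(BJ)/def2-SVP in the gas phase that comes to 41.8 kcal/mol. Beside it stands a barrier in electronic energy above the minimum at the reactant end of the path at ωB97M-V/def2-TZVP//B3LYP-D3(BJ)/def2-SVP in the gas phase that comes to 48.3 kcal/mol. The blind forecast of 41.0 kcal/mol for the barrier in electronic energy above the minimum at the reactant end of the path at B3LYP-D3(BJ)/def2-SVP in the gas phase was 0.8 kcal/mol too low, which counts as a hit.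

Where does the transition state lie? The transition state lies at 58% of the stretch of the path in which the bonds change. The blind forecast that the transition state would be central does not hold: judged by how far the bond changes have come, the transition state is late.

Do N8-N5 and C1-N3 change together or one after the other? The forecast that N8-N5 would change before C1-N3 along the path has the numbers leaning in its favour: they put N8-N5 ahead, though not by enough on every measure for a firm call.

And the shape of the path? The forecast that the path would run in one stage holds: the path runs in one stage.

Back to C1-N3 and N8-N5 once more. At 99% of the stretch of the path in which the bonds change the electronic energy at B3LYP-D3(BJ)/def2-SVP in the gas phase is 29.3 kcal/mol above the minimum at the reactant end of the path, with C1-N3 at 2.46 Å (bond order 0.07), N8-N5 at 2.51 Å (0.07). The point at 99% of that stretch is not the path's end: its energy stands 8.8 kcal/mol above the minimum at the product end of the path. The calculation finds a reaction energy in electronic energy between the minima at the two ends of the path at B3LYP-D3(BJ)/def2-SVP in the gas phase that comes to 20.5 kcal/mol.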